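Student: When somebody quotes a barrier for this fragmentation, how much does the number depend on the level that is named with it?

Tutor: Let us begin with the molecule, `C[CH2:6][CH2:2][CH2:7][C:1]#[N:9]`. It is a straight chain with a cyano group, C1 and N9, at one end and a methyl group at the other. C7 is the methylene carbon next to the cyano carbon C1, C2 is the methylene carbon after that, and C6 carries the methyl group and the hydrogen H6.

The products are `C[CH:6]=[CH2:2]` and `[NH:9]=[C:1]=[CH2:7]`. Reading from one side to the other, C6-H6 breaks and N9-H6 forms, which places the hydrogen on nitrogen. C2-C7 breaks, and the chain comes apart into two molecules. C6-C2 rises to a double bond, C7-C1 rises to a double bond, and C1-N9 drops to a double bond. At the saddle point the reacting atoms N9, H6, C6, C2, C7 and C1 form a ring of six atoms.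

The saddle point and the minima on both sides of it were optimised at B3LYP-D3(BJ)/def2-SVP, and every other level is a single point on those geometries. Before any energy, the convention: energies are given in electronic energy at B3LYP-D3(BJ)/def2-SVP in the gas phase, unless something else is named, and a barrier is counted from the minimum at the reactant end of the path.

Now to your question, split into parts. What does a change of level do to the barrier of this step? How high is the barrier at each level? What does the step cost from one end of the path to the other?

The shifts come before the barriers. For the first of the two levels with another basis set, going from B3LYP-D3(BJ)/def2-SVP to M06-2X/def2-TZVP//B3LYP-D3(BJ)/def2-SVP, in electronic energy in the gas phase, raises the barrier, counted from the minimum at the reactant end of the path, by 6.1 kcal/mol. For the second, going from B3LYP-D3(BJ)/def2-SVP to ωB97M-V/def2-TZVP//B3LYP-D3(BJ)/def2-SVP, in electronic energy in the gas phase, raises the barrier, counted from the minimum at the reactant end of the path, by 7.2 kcal/mol.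

As for the barriers themselves, on the geometries optimised at B3LYP-D3(BJ)/def2-SVP, the saddle point's and those of the minima on both sides, the barrier in electronic energy above the minimum at the reactant end of the path in the gas phase comes to 65.4 kcal/mol at B3LYP-D3(BJ)/def2-SVP, 66.5 kcal/mol at B3LYP/def2-SVP, 71.5 kcal/mol at M06-2X/def2-TZVP and 72.6 kcal/mol at ωB97M-V/def2-TZVP.

That leaves the cost of the whole step, level by level as well. At the geometry's own level the calculation finds a reaction energy in electronic energy between the minima at the two ends of the path at B3LYP-D3(BJ)/def2-SVP in the gas phase that comes to 43.6 kcal/mol. With the dispersion term left off there is a reaction energy in electronic energy between the minima at the two ends of the path at B3LYP/def2-SVP//B3LYP-D3(BJ)/def2-SVP in the gas phase that comes to 42.4 kcal/mol. Next stands a reaction energy in electronic energy between the minima at the two ends of the path at M06-2X/def2-TZVP//B3LYP-D3(BJ)/def2-SVP in the gas phase that comes to 45.5 kcal/mol. The remaining single point yields a reaction energy in electronic energy between the minima at the two ends of the path at ωB97M-V/def2-TZVP//B3LYP-D3(BJ)/def2-SVP in the gas phase that comes to 45.6 kcal/mol.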